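Both paths start from the same ether, `[CH2:5]=[CH:11][CH2:12][O:2][c:8]1[cH:3][cH:9][c:7](-c2cccnc2)[cH:4][cH:10]1`, and both end in the same ring ketone, `[CH2:12]=[CH:11][CH2:5][C@@H:3]1[CH:9]=[C:7](c2cccnc2)[CH:4]=[CH:10][C:8]1=[O:2]`. What has to be known about the structures themselves? The allyl group is held through C12 to O2, O2 stands on C8 of a benzene ring, and the pyridine ring is bound to C7, across the ring from C8. With labels on the reacting atoms, the change is `c1cncc(-[c:7]2[cH:9][cH:3][c:8]([O:2][CH2:12][CH:11]=[CH2:5])[cH:10][cH:4]2)c1>>c1cncc([C:7]2=[CH:9][C@@H:3]([CH2:5][CH:11]=[CH2:12])[C:8](=[O:2])[CH:10]=[CH:4]2)c1`.

Two events carry it: the new bond C3-C5 forms, at the terminal carbon of the allyl group, and O2-C12 breaks. The rest can be read from the drawing. C8-O2 rises to a double bond, C12-C11 rises to a double bond, C11-C5 drops to a single bond, C3-C8 and C3-C9 drop to single bonds, and C9-C7 gains double-bond character. C3 keeps its hydrogen and takes on the allyl group, now bound through C5.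

Where, then, is the fork? The list of bonds gives none: both paths make and break exactly these. In both, six atoms, O2, C12, C11, C5, C3 and C8, form the ring of the transition state, and a changing bond lies outside that ring. What separates the paths is the shape of that ring: chair on one, boat on the other.

A sceptic takes nothing further from the drawing. To ask how far a bond has come, a measure is needed, and here the bond orders are of Wiberg's kind, in the IAO basis, at B3LYP-D3(BJ)/def2-SVP. Three things are open. How high is each saddle point above the shared ether? Does the shape touch the reaction energy? And how far have C3-C5 and O2-C12 come at each saddle point?

Begin with where the saddle points stand on the way from ether to ketone: the transition state is central in both paths. Energies enter now, under one convention: energies are given in electronic energy at ωB97M-V/def2-TZVP//B3LYP-D3(BJ)/def2-SVP in the gas phase, unless something else is named, and a barrier is counted from the reactant at its lowest located minimum. The end points come ahead of the saddle points. The reaction energy in electronic energy between the separate, relaxed molecules of the two sides at ωB97M-V/def2-TZVP//B3LYP-D3(BJ)/def2-SVP in the gas phase on the boat path, 9.8 kcal/mol, and that on the chair path, 9.8 kcal/mol, are about the same.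

How high is the pass on each path? In the calculation, from the boat path to the chair path the barrier in electronic energy above the reactant at its lowest located minimum at ωB97M-V/def2-TZVP//B3LYP-D3(BJ)/def2-SVP in the gas phase goes down by 4.7 kcal/mol, from 45.5 kcal/mol to 40.8 kcal/mol. On these figures, the chair path is favoured over the boat path, of the paths computed.

What sets the two transition states apart? Progress of the bonds is the place to look. The two paths are about the same in the mean share of their change in bond order that the two forming and breaking bonds have made, the share of its change in bond order that C3-C5 has made and the share of its change in bond order that O2-C12 has made, all at the transition state. The next thing to test is how evenly the two bonds move: the synchronicity at the boat transition state, 0.64, is smaller than that at the chair transition state, 0.70. And within each structure, which of the two bonds has come further? O2-C12 is further along than C3-C5 at the boat transition state, and at the chair transition state, C3-C5 is less advanced than O2-C12.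

One check is left, on the same two saddle points: the barrier in electronic energy above the reactant at its lowest located minimum at B3LYP-D3(BJ)/def2-SVP in the gas phase on the boat path, 38.2 kcal/mol, is higher than that on the chair path, 34.9 kcal/mol.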